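`N[C:7](C[C:6](N)([NH2:3])[CH3:5])=[O:4]`

Two bonds have to be made, C5-C7 and O4-H3, and two have to be broken, C6-C5 and N3-H3. The whole change is written `N[C:7](C[C:6](N)([NH2:3])[CH3:5])=[O:4]>>[H]/[N:3]=[C:6](\N)C[C:7](N)([OH:4])[CH3:5]`. In the reactant `[CH3:5][C:6](N)([NH2:3])C[C:7](N)=[O:4]`, C6 carries the methyl carbon C5, two amino groups, one of them N3 with H3, and the methylene group that links it to the amide carbon C7. In the product `[H]/[N:3]=[C:6](\N)C[C:7]([CH3:5])(N)[OH:4]`, the methyl group stands on C7 and the former H3 stands on O4. C6-N3 rises to a double bond, and C7-O4 drops to a single bond. At the saddle point the reacting atoms form a ring of six atoms. The saddle point and the minima on both sides of it were optimised at B3LYP-D3(BJ)/def2-SVP in the gas phase; every other level enters as a single point on those structures. How high is the barrier of this methyl and hydrogen transfer, and by how much does the number differ from one level to another? As a convention, energies are given in electronic energy at B3LYP-D3(BJ)/def2-SVP in the gas phase, unless something else is named, and a barrier is counted from the minimum at the reactant end of the path. The dispersion term comes as a separate item: at B3LYP-D3(BJ)/def2-SVP, in electronic energy, the D3(BJ) dispersion term lowers the barrier, counted from the minimum at the reactant end of the path, by 1.5 kcal/mol. Next is the level with the other functional and the triple-zeta basis set: in electronic energy in the gas phase, the change from B3LYP-D3(BJ)/def2-SVP to M06-2X/def2-TZVP//B3LYP-D3(BJ)/def2-SVP raises the barrier, counted from the minimum at the reactant end of the path, by 7.5 kcal/mol. For the remaining level, in electronic energy in the gas phase, the change from B3LYP-D3(BJ)/def2-SVP to ωB97M-V/def2-TZVP//B3LYP-D3(BJ)/def2-SVP raises the barrier, counted from the minimum at the reactant end of the path, by 6.7 kcal/mol. What, then, are the barriers themselves? The geometry's own level has a 64.1 kcal/mol barrier in electronic energy above the minimum at the reactant end of the path at B3LYP-D3(BJ)/def2-SVP in the gas phase. Leaving the dispersion term out, the calculation finds a 65.6 kcal/mol barrier in electronic energy above the minimum at the reactant end of the path at B3LYP/def2-SVP//B3LYP-D3(BJ)/def2-SVP in the gas phase. The single points that come next yield a 71.6 kcal/mol barrier in electronic energy above the minimum at the reactant end of the path at M06-2X/def2-TZVP//B3LYP-D3(BJ)/def2-SVP in the gas phase. The series of barriers closes with a 70.8 kcal/mol barrier in electronic energy above the minimum at the reactant end of the path at ωB97M-V/def2-TZVP//B3LYP-D3(BJ)/def2-SVP in the gas phase.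

What separates the two minima in energy? At the geometry's own level the step has a reaction energy of 9.1 kcal/mol in electronic energy between the minima at the two ends of the path at B3LYP-D3(BJ)/def2-SVP in the gas phase. The same functional taken by itself has a reaction energy of 8.9 kcal/mol in electronic energy between the minima at the two ends of the path at B3LYP/def2-SVP//B3LYP-D3(BJ)/def2-SVP in the gas phase. Then comes a reaction energy of 8.6 kcal/mol in electronic energy between the minima at the two ends of the path at M06-2X/def2-TZVP//B3LYP-D3(BJ)/def2-SVP in the gas phase. The fourth value is a reaction energy of 9.6 kcal/mol in electronic energy between the minima at the two ends of the path at ωB97M-V/def2-TZVP//B3LYP-D3(BJ)/def2-SVP in the gas phase.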